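The question is which bonds change in the step `CCOc1ccccc1-[n:6]1[n:7][n:1][c:3](C)[n:9]1>>CCOc1ccccc1[N-:6][N+:9]#[C:3]C.[N:7]#[N:1]`, and what barrier two kinds of calculation give for it. In the reactant `CCOc1ccccc1-[n:6]1[n:7][n:1][c:3](C)[n:9]1`, the nitrogen N6 carries an aryl group, a benzene ring with an ethoxy group on the carbon next to the one bonded to N6, and the carbon C3 carries a methyl group. The step drawn here, read from left to right, is a loss of dinitrogen from a 2,5-disubstituted tetrazole to a nitrile imine. The five-membered ring of the reactant holds one carbon and four nitrogens, in the sequence N6, N7, N1, C3, N9, and N9 closes back onto N6. N7, N1 and N9 carry no substituent. The oxygen of the ethoxy group stands three bonds from N6, and the methyl carbon is bonded directly to C3. Two bonds break: C3-N1 and N6-N7. These are the two ring bonds that tie the pair N7 and N1 to the other three ring atoms. N7 and N1 stay bonded to each other and depart as `[N:7]#[N:1]`, where N7-N1 is drawn as a triple bond. What remains is the open chain `CCOc1ccccc1[N-:6][N+:9]#[C:3]C`, with the aryl group at one end and the methyl group at the other. In this chain, C3-N9 is drawn as a triple bond, N9 bears a formal positive charge and N6 a formal negative charge. The reactant is drawn with no formal charges, and the two charges of the chain cancel. Atoms that are apart in the reactant stay apart in the products, and the drawing shows no new ring.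

On geometries from B3LYP-D3(BJ)/def2-SVP throughout: electronic energies in the gas phase, with barriers from the reactant at its lowest located minimum. This step's barrier is 38.2 kcal/mol at B3LYP-D3(BJ)/def2-SVP and 35.6 kcal/mol at B3LYP-D3(BJ)/def2-TZVP: it moves by -2.6 kcal/mol. The 171 steps of its class computed alike show -3.5 kcal/mol in the median for that change, eight of ten between -3.8 kcal/mol and -3.1 kcal/mol: this step lies over the upper end of that span. A next step of this class computed alike: its barrier at B3LYP-D3(BJ)/def2-SVP plus the class's median, give or take 0.4 kcal/mol, is what to expect at B3LYP-D3(BJ)/def2-TZVP: it held in eight of ten or more of these steps. On this step itself 38.2 kcal/mol with the median added gives 34.7 kcal/mol, 0.9 kcal/mol from the 35.6 kcal/mol at B3LYP-D3(BJ)/def2-TZVP: outside that allowance; taken as it is, the barrier at B3LYP-D3(BJ)/def2-SVP misses that at B3LYP-D3(BJ)/def2-TZVP by 2.6 kcal/mol; this step is itself among the 171 steps counted.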